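`CS(=O)(=O)[N:2]=[N+:6]=[N-:9].C1COC([C:4]#[CH:1])O1`

What happens to this azide and alkyne cycloaddition when the methylsulfonyl group on N2 is replaced by an ethyl group?

Let us begin with that single change, since everything else stays the same. The group on N2 is methylsulfonyl in one member and ethyl in the other. Here is the methylsulfonyl reaction as drawn: `CS(=O)(=O)[N:2]=[N+:6]=[N-:9].C1COC([C:4]#[CH:1])O1>>CS(=O)(=O)[n:2]1[n:6][n:9][c:4](C2OCCO2)[cH:1]1`. The ethyl member starts from the azide `CCN=[N+]=[N-]`, meets the same alkyne, `C#CC1OCCO1`, and gives `CCn1cc(C2OCCO2)nn1`.

Now read the drawing atom by atom. N2 is the azide nitrogen that carries the group, and it gains a bond to C1, the terminal carbon of the alkyne. N9, at the other end of the azide, gains a bond to C4, the alkyne carbon that carries the oxygen ring. Two bonds form, and the product has a new five-membered ring of three nitrogens and two carbons. The varied group sits directly on an atom that gains a bond.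

That leaves some open questions. How high is the barrier in each member? What do the two new bonds look like at the transition state? Where does each path end?

Take the barrier to begin with. For what comes next, energies are given in electronic energy at ωB97M-V/def2-TZVP//B3LYP-D3(BJ)/def2-SVP in the gas phase and a barrier is counted from the complex of the two partners, unless something else is named. On going through the pair, going from the methylsulfonyl member to the ethyl member lowers the barrier in electronic energy above the complex of the two partners at ωB97M-V/def2-TZVP//B3LYP-D3(BJ)/def2-SVP in the gas phase by 3.5 kcal/mol, from 26.1 kcal/mol to 22.6 kcal/mol.

Now to the transition state of each member. The bond to look at is N2-C1, on the atom that carries the group; then comes N9-C4, at the other end of the azide. The bond orders are of Wiberg's kind, in the IAO basis, at B3LYP-D3(BJ)/def2-SVP. How does each pair of new bonds stand? At the transition state of the methylsulfonyl member, N9-C4 and N2-C1 are about equally far along, and N2-C1 and N9-C4 are about equally far along at the transition state of the ethyl member. As for the position along the path, the transition state is early in both members. Setting the two members side by side, the two members are about the same in the mean share of their change in bond order that the two forming bonds have made, the share of its change in bond order that N2-C1 has made, the share of its change in bond order that N9-C4 has made and the synchronicity, all at the transition state.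

Next, look at the end of the path. The reaction energy in electronic energy between the minima at the two ends of the path at ωB97M-V/def2-TZVP//B3LYP-D3(BJ)/def2-SVP in the gas phase for the ethyl member, -73.7 kcal/mol, is lower than that for the methylsulfonyl member, -61.3 kcal/mol.

A last look at the barrier takes the geometry's own method: the methylsulfonyl member has a barrier of 24.8 kcal/mol in electronic energy above the complex of the two partners at B3LYP-D3(BJ)/def2-SVP in the gas phase for the methylsulfonyl member. The ethyl member shows a barrier of 19.7 kcal/mol in electronic energy above the complex of the two partners at B3LYP-D3(BJ)/def2-SVP in the gas phase for the ethyl member.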